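`[C-:8]#[O+:2].[H]/N=[C:5](\C#N)[N:9](C)C`

Student: How high is the barrier when carbon monoxide pushes itself into the bond from C5 to the dimethylamino nitrogen, and what does the transition state look like?

Tutor: Let us start where a forecaster started who had nothing but the drawn structures. On seeing them, the forecaster thought of a plain insertion with no metal to help. It reasoned that carbon monoxide would have to act toward C5 as the giver of its carbon lone pair and toward N9 as the taker of electrons. The forecaster judged that the cyano group and the imine nitrogen should make C5 a willing place for that lone pair. It reasoned that N9 could pass electron density on to C8 while its old link to C5 stretched. The forecaster argued that squeezing all this into a tight three-centre arrangement would cost much distortion, so it expected a barrier in keeping with that cost. The forecaster reasoned that making and breaking would be coupled, so it expected a central transition state. It pictured the link from C8 to C5 as the more developed of the two new ones, and it expected the link from N9 to C8 to be the longer one.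

Now the molecules themselves. In the naming used from here on, partner A is `[C-:8]#[O+:2]`, which bears O2 and C8, and partner B is `[H]/N=[C:5](\C#N)[N:9](C)C`, which bears C5 and N9. The drawn structures tell what has to happen: C8-C5 forms, N9-C8 forms, and N9-C5 breaks, so C8 ends as a carbonyl carbon between C5 and N9. At the saddle point C5, C8 and N9 make up a three-membered ring, with O2 standing outside it.

Take the geometry of that ring one bond at a time. The optimised saddle point has a C8-C5 distance of 1.75 Å at the transition state. Set against this length, the forecast of 2.00 Å for C8-C5 is 0.25 Å longer than the calculated value. The other new contact is found with an N9-C8 distance of 1.59 Å. The forecast of 2.15 Å for N9-C8 is 0.56 Å longer than the calculated value. The guess that N9-C8 would be the longer of the two new links does not hold: it is the shorter. The old bond of the ring is stretched as well: N9-C5 at the transition state, 1.65 Å, is longer than N9-C8, 1.59 Å.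

How far have the bonds come at this point? A word on the measure is needed: bond orders are Wiberg bond orders in the IAO basis and charges are IAO charges, at B3LYP-D3(BJ)/def2-SVP. By that measure, the three forming and breaking bonds have made 55% of their change in bond order on average at the transition state. As for the course of the path, along the path the bonds change in one stage, and along the path N9-C8 and C8-C5 change together. On where the saddle point lies: the blind forecast that the transition state would be central holds: the saddle point is central.

That leaves your question about the height. The convention comes before the number: unless something else is named, an energy here is an electronic energy at ωB97M-V/def2-TZVP on geometries from B3LYP-D3(BJ)/def2-SVP in the gas phase, and a barrier is counted from the complex of the two partners. The climb to the three-membered ring comes out as a 76.2 kcal/mol barrier in electronic energy above the complex of the two partners at ωB97M-V/def2-TZVP//B3LYP-D3(BJ)/def2-SVP in the gas phase. Held against this value, the blind forecast of 46.0 kcal/mol for the barrier in electronic energy above the complex of the two partners at ωB97M-V/def2-TZVP//B3LYP-D3(BJ)/def2-SVP in the gas phase lies 30.2 kcal/mol under the calculated value.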